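What could the forecaster see, and what not? It had the two structures, the bonds that change, the level and the medium, and it had no number of the calculation: no energy, no length, no bond order.

The step drawn here, read from left to right, is a Diels-Alder reaction of an azine with an alkene. Partner A is `C[c:1]1[n:7][n:8][cH:9][n:6][n:5]1`, which bears C1, N5, N6, N7, N8 and C9, and partner B is `[CH2:2]=[CH:10]C1CCC1`, which bears C2 and C10. The ring of partner A holds four nitrogen atoms and two carbon atoms; C1 carries a methyl group and C9 a hydrogen. In partner B, C2 is the terminal methylene end of the double bond and C10 carries the cyclobutyl group. Two bonds must form, C1-C2 and C9-C10, and the drawn product has C2-C10 as a single bond and N5-N6 and N7-N8 as double bonds, each in a bridge between C1 and C9.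

What has to be asked next? Three things: how high the barrier is, how long the two forming bonds are at the saddle point, and where on the path that saddle point lies.

The forecaster reasoned that the cyclobutyl group on C10 would be a weak donor pushing electron density toward C2. It expected C2 to be the more nucleophilic end and to engage more deeply. The forecaster concluded that C1-C2 would be the shorter forming bond at the transition state. It expected C9-C10 to be clearly longer, with the more substituted alkene carbon at its end. The forecaster judged a plain alkyl alkene to be a weak partner for this ring, and it reasoned that the barrier should not be low. The forecaster expected a strongly exothermic step with two strong carbon-carbon bonds formed. It reasoned that the transition state should therefore sit on the reactant side with both forming bonds still long. It concluded that the saddle point would be early.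

Each of those claims needs its own number, and the ends of the step come before the climb. The level is ωB97M-V/def2-TZVP//B3LYP-D3(BJ)/def2-SVP in the gas phase and the energies are given in electronic energy, unless something else is named; a barrier is counted from the separated molecules. What separates the two ends of the step? The calculation arrives at a reaction energy in electronic energy between the separate, relaxed molecules of the two sides at ωB97M-V/def2-TZVP//B3LYP-D3(BJ)/def2-SVP in the gas phase that comes to -27.5 kcal/mol.

How high is the climb, and how much does the answer depend on the method? Keeping the structures of the saddle point and of the minima on both sides as B3LYP-D3(BJ)/def2-SVP gave them, the barrier in electronic energy above the separated molecules in the gas phase is 7.6 kcal/mol at B3LYP-D3(BJ)/def2-SVP, 11.2 kcal/mol at B3LYP-D3(BJ)/def2-TZVP, 4.1 kcal/mol at PBE0-D3(BJ)/def2-SVP, 13.6 kcal/mol at ωB97X-D/def2-TZVP and 11.5 kcal/mol at ωB97M-V/def2-TZVP. The blind forecast of 21.0 kcal/mol for the barrier in electronic energy above the separated molecules at ωB97M-V/def2-TZVP//B3LYP-D3(BJ)/def2-SVP in the gas phase came out 9.5 kcal/mol too high.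

What does the deformation of the two molecules cost on the way to the saddle point? The electronic distortion energy of partner B at B3LYP-D3(BJ)/def2-SVP in the gas phase, 9.3 kcal/mol, is smaller than that of partner A, 20.4 kcal/mol. Next comes an electronic interaction energy of -22.2 kcal/mol between the two distorted partners at the transition state at B3LYP-D3(BJ)/def2-SVP in the gas phase.

Which filled orbital is matched with which empty one? Four energies are needed for that. Partner A offers the HOMO of partner A at -6.5 eV at B3LYP-D3(BJ)/def2-SVP and the LUMO of partner A at -3.0 eV at B3LYP-D3(BJ)/def2-SVP. Partner B offers the HOMO of partner B at -6.9 eV at B3LYP-D3(BJ)/def2-SVP and the LUMO of partner B at 0.2 eV at B3LYP-D3(BJ)/def2-SVP. The gap from the HOMO of partner B to the LUMO of partner A at B3LYP-D3(BJ)/def2-SVP, 3.9 eV, is smaller than the gap from the HOMO of partner A to the LUMO of partner B at B3LYP-D3(BJ)/def2-SVP, 6.8 eV.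

Does charge then move between the molecules, and how is it counted? Charges are IAO charges and bond orders are Wiberg bond orders in the IAO basis, at B3LYP-D3(BJ)/def2-SVP. Partner A has taken up 0.14 e of charge at the transition state, and partner B has given up 0.14 e of charge at the transition state.

Now to the geometry of the saddle point itself, one forming bond at a time. The optimised structure has C1-C2 measuring 2.12 Å at the transition state. The forecast of 2.15 Å for C1-C2 came out 0.03 Å too long, which counts as a hit. The new bond at the carbon bearing the cyclobutyl group shows C9-C10 measuring 2.17 Å. The forecast of 2.35 Å for C9-C10 came out 0.18 Å too long. C9-C10 at the transition state, 2.17 Å, is longer than C1-C2, 2.12 Å. What lengths do these bonds reach in the end? The product end of the path has C1-C2 measuring 1.56 Å at the product end of the path and C9-C10 measuring 1.56 Å.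

What has happened to the bonds that are being rebuilt? The nitrogen pairs stand at a bond order of 1.61 for N5-N6 at the transition state and a bond order of 1.60 for N7-N8. The alkene bond shows a bond order of 1.48 for C2-C10.

And the two forming bonds, how far have they come? The bond order of C1-C2 at the transition state, 0.39, and that of C9-C10, 0.35, are about the same. C1-C2 has made 41% of its change in bond order at the transition state, and C9-C10 has made 37% of its change in bond order. The two forming bonds have made 39% of their change in bond order on average, with a synchronicity of 0.95 at the transition state. At the transition state, C1-C2 and C9-C10 are about equally far along. Along the path the bonds change in one stage. As to where the saddle point lies on the path, the blind forecast that the transition state would be early holds: the saddle point is early.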